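I start at the reactant end of the path, where every bond is still as drawn. Here is the step: `C[C:8]#[N+:4][N-:10][C:6](C1CC1)=[C:2](C)[CH3:3]>>C/[CH:8]=[N:4]/[N:10]=[C:6](/C1CC1)[C:2](C)=[CH2:3]`.

I read the left side atom by atom. C8 carries a methyl group and a triple bond to N4. N4 bears the formal plus charge. N10 bears the formal minus charge and links N4 to C6. C6 holds a cyclopropane ring and a double bond to C2. C2 carries two methyl groups, and one of them is C3. H3 sits on C3.

As drawn, from left to right, this step is a [1,6] shift of hydrogen from a methyl group, cis to the dipole on the far carbon of the vinyl group, to the nitrile carbon of an N-vinyl nitrile imine, giving an azine. This shift is one of two rival steps of this nitrile imine, and this calculation does not show it to beat the other, ring closure to a 4H-pyrazole.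

Now the right side. The formal charges are gone. The former H3 sits on C8. So H3 has moved from C3 to C8, and the chain between them runs through C2, C6, N10 and N4. I write down the changes. H3-C8 forms. H3-C3 breaks. C3-C2 rises to a double bond. C6-N10 rises to a double bond. C2-C6 drops to a single bond. N4-C8 is triple on the left and double on the right. The cyclopropane ring and the other two methyl groups stand the same on both sides.

That settles the drawing. For the numbers I fix my terms. Unless something else is named, an energy here is an electronic energy at B3LYP-D3(BJ)/def2-SVP in the gas phase and a barrier is counted from the minimum at the reactant end of the path. Bond orders are Wiberg bond orders in the IAO basis.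

I go to the path and take H3-C3 and H3-C8. 6% into the stretch of the path in which the bonds change, the electronic energy at B3LYP-D3(BJ)/def2-SVP in the gas phase stands at 9.4 kcal/mol above the minimum at the reactant end of the path; H3-C8 is 1.96 Å long (bond order 0.06), H3-C3 is 1.11 Å long (0.89).

Where does the transition state lie? 49% of the stretch of the path in which the bonds change lies before the transition state. How far along are the two changing bonds there? Early or late is judged here by the bond orders: on average the two forming and breaking bonds have come 45% of their way at the transition state (early under 40%, late over 60%), which makes it central; the place on the way, in per cent of the stretch, is a second measure. Along the path the bonds change in one stage.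

How high is the climb? I take the calculation's figure: a barrier of 18.9 kcal/mol above the minimum at the reactant end of the path, in electronic energy at B3LYP-D3(BJ)/def2-SVP in the gas phase. Beside it stands a barrier of 22.0 kcal/mol above the minimum at the reactant end of the path, in electronic energy at ωB97M-V/def2-TZVP//B3LYP-D3(BJ)/def2-SVP in the gas phase.

Now I return to H3-C8 and H3-C3 at that place on the path. 49% into the stretch of the path in which the bonds change, the electronic energy at B3LYP-D3(BJ)/def2-SVP in the gas phase stands at 18.9 kcal/mol above the minimum at the reactant end of the path; H3-C8 is 1.40 Å long (bond order 0.40), H3-C3 is 1.33 Å long (0.52). At 49% of that stretch the path is not yet at its end: the energy there lies 42.3 kcal/mol above the minimum at the product end of the path. The step as a whole has a -23.4 kcal/mol reaction energy between the minima at the two ends of the path, in electronic energy at B3LYP-D3(BJ)/def2-SVP in the gas phase.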